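How high is the barrier of this step, and is that one number or several?

Start with the drawing: `CC(=O)OC[C:4](=O)[O:9]/[CH:2]=[CH:3]\[C:8](C)=[O:7]>>CC(=O)OC[C:4](=O)[O:7]/[C:8](C)=[CH:3]\[CH:2]=[O:9]`. On the left, C4 is a carbonyl carbon that carries an acetoxymethyl group and is bound to O9. O9 sits on C2, a carbon with one hydrogen, and C2 is double-bonded to C3. C3 is joined to C8, which carries a methyl group and is double-bonded to O7. On the right, O7-C4 is the new bond and O9-C4 is lost. C8-C3 rises to a double bond and C2-O9 rises to a double bond, while O7-C8 drops to a single bond and C3-C2 drops to a single bond. The step drawn here, read from left to right, is a 1,5-shift of an acyl group between the two oxygens of an enol ester of a 1,3-dicarbonyl compound.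

Before any numbers, here is what a forecaster expected from these structures alone. The forecaster reasoned that O7 must reach C4 through a cyclic arrangement. It expected the ester carbonyl to twist out of conjugation with its own oxygen. The chain between the two oxygens should lose part of its conjugation at the crossing point. The acetoxymethyl group was thought to make C4 somewhat more electrophilic, which should lower the barrier a little. For the two ends, the forecaster reasoned that a ketone carbonyl is intrinsically more stable than an aldehyde carbonyl. It judged that this loss would outweigh the gain from a more substituted double bond. Both sides were thought to keep the same type of conjugation, so the product was expected to lie above the reactant.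

To compare anything we need a convention: unless something else is named, an energy here is an electronic energy at ωB97M-V/def2-TZVP on geometries from B3LYP-D3(BJ)/def2-SVP in the gas phase, and a barrier is counted from the reactant at its lowest located minimum. With this convention, the step has a 19.5 kcal/mol barrier in electronic energy above the reactant at its lowest located minimum at ωB97M-V/def2-TZVP//B3LYP-D3(BJ)/def2-SVP in the gas phase. For the height of the climb, the blind forecast of 32.0 kcal/mol for the barrier in electronic energy above the reactant at its lowest located minimum at ωB97M-V/def2-TZVP//B3LYP-D3(BJ)/def2-SVP in the gas phase lies 12.5 kcal/mol over the calculated value.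

That is one number for one saddle point. Your second question opens when the method changes and the geometries stay. On the geometries optimised at B3LYP-D3(BJ)/def2-SVP, the saddle point's and those of the minima on both sides, the barrier in electronic energy above the reactant at its lowest located minimum in the gas phase comes to 17.5 kcal/mol at B3LYP-D3(BJ)/def2-SVP, 17.0 kcal/mol at B3LYP-D3(BJ)/6-31G(d), 17.4 kcal/mol at PBE0-D3(BJ)/def2-TZVP, 20.1 kcal/mol at ωB97X-D/def2-TZVP and 19.5 kcal/mol at ωB97M-V/def2-TZVP. Each of these can be set beside the value at the level of the geometries. In electronic energy in the gas phase, the change from B3LYP-D3(BJ)/def2-SVP to B3LYP-D3(BJ)/6-31G(d)//B3LYP-D3(BJ)/def2-SVP moves the barrier, counted from the reactant at its lowest located minimum, by 0.5 kcal/mol, which counts as about the same. Next, in electronic energy in the gas phase, the change from B3LYP-D3(BJ)/def2-SVP to PBE0-D3(BJ)/def2-TZVP//B3LYP-D3(BJ)/def2-SVP moves the barrier, counted from the reactant at its lowest located minimum, by 0.1 kcal/mol, which counts as about the same. Last, in electronic energy in the gas phase, the change from B3LYP-D3(BJ)/def2-SVP to ωB97X-D/def2-TZVP//B3LYP-D3(BJ)/def2-SVP raises the barrier, counted from the reactant at its lowest located minimum, by 2.6 kcal/mol.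

Now to where the step leads. The path ends with a reaction energy in electronic energy between the minima at the two ends of the path at ωB97M-V/def2-TZVP//B3LYP-D3(BJ)/def2-SVP in the gas phase that comes to -0.5 kcal/mol. The calculation also has a reaction energy in electronic energy between the minima at the two ends of the path at B3LYP-D3(BJ)/def2-SVP in the gas phase that comes to -0.8 kcal/mol. The step also shows a reaction energy in electronic energy between the separate, relaxed molecules of the two sides at ωB97M-V/def2-TZVP//B3LYP-D3(BJ)/def2-SVP in the gas phase that comes to 2.5 kcal/mol. The blind forecast of 3.0 kcal/mol for the reaction energy in electronic energy between the separate, relaxed molecules of the two sides at ωB97M-V/def2-TZVP//B3LYP-D3(BJ)/def2-SVP in the gas phase lies 0.5 kcal/mol over the calculated value and counts as a hit.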